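Student: Which bonds change when this nitrile imine moves a hydrogen along its chain, and how high is the climb?

Tutor: Let us begin at the reactant end of the path and read the step as drawn: `CCC[C:10]([N-:1][N+:5]#[C:7]C)=[C:4](C)[CH3:6]>>CCC/[C:10](=[N:1]/[N:5]=[CH:7]/C)[C:4](C)=[CH2:6]`. Take the left side atom by atom. C6 is a methyl group on C4, and it holds H6. C4 carries a second methyl group and is double-bonded to C10. C10 bears a propyl group and is joined to N1, which has the formal negative charge. N1 is joined to N5, which has the formal positive charge, and N5 is triple-bonded to C7, which carries a methyl group. Counted from C6 to C7, the chain holds six atoms.

Now the right side. The former H6 sits on C7, so H6-C6 breaks and H6-C7 forms. C6-C4 rises to a double bond, C4-C10 drops to a single bond, and C10-N1 rises to a double bond. N5-C7 is drawn triple on the left and double on the right. N5-N1 is drawn single on both sides, and the formal charges on N1 and N5 are absent on the right.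

As drawn, from left to right, this step is a [1,6] shift of hydrogen from a methyl group, cis to the dipole on the far carbon of the vinyl group, to the nitrile carbon of an N-vinyl nitrile imine, giving an azine. This shift is one of two rival steps of this nitrile imine, and this calculation does not show it to beat the other, ring closure to a 4H-pyrazole.

With the structures read, we can follow the path itself. The level is B3LYP-D3(BJ)/def2-SVP in the gas phase, the energies are given in electronic energy and a barrier is counted from the minimum at the reactant end of the path, unless something else is named. The bond orders are of Wiberg's kind, in the IAO basis and the charges are IAO charges.

The atom to watch is H6, with its bonds to C7 and C6. 1% of the way along the stretch of the path in which the bonds change, the electronic energy at B3LYP-D3(BJ)/def2-SVP in the gas phase lies 8.9 kcal/mol above the minimum at the reactant end of the path; H6-C7 measures 2.00 Å (bond order 0.05), H6-C6 measures 1.11 Å (0.90).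

How high is the barrier? The calculation gives a barrier of 19.6 kcal/mol in electronic energy above the minimum at the reactant end of the path at B3LYP-D3(BJ)/def2-SVP in the gas phase. Right beside it stands a barrier of 22.6 kcal/mol in electronic energy above the minimum at the reactant end of the path at ωB97M-V/def2-TZVP//B3LYP-D3(BJ)/def2-SVP in the gas phase.

Where does the transition state lie? The transition state comes at 50% of the stretch of the path in which the bonds change.

How much of their change in bond order have H6-C7 and H6-C6 made at that point? The two forming and breaking bonds have made 46% of their change in bond order at the transition state, on average: by that measure (under 40% early, over 60% late) it is central; where it lies on the way, in per cent of the stretch, is another measure. Along the path the bonds change in one stage.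

Now look again at H6, between C7 and C6, at the transition state. 50% of the way along the stretch of the path in which the bonds change, the electronic energy at B3LYP-D3(BJ)/def2-SVP in the gas phase lies 19.6 kcal/mol above the minimum at the reactant end of the path; H6-C7 measures 1.39 Å (bond order 0.42), H6-C6 measures 1.34 Å (0.51). At 50% of that stretch the path is not yet at its end: the energy there lies 41.4 kcal/mol above the minimum at the product end of the path. For the step as a whole, the calculation finds a reaction energy of -21.8 kcal/mol in electronic energy between the minima at the two ends of the path at B3LYP-D3(BJ)/def2-SVP in the gas phase.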